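Which bonds change in `[H]/[N:7]=[CH:8]/[CH:1]=[C:3]=[NH:6].C=[CH2:5]>>[H]/[N:6]=[C:3](/[CH:1]=[CH:8]\[NH2:7])[CH:5]=C`, what does the calculation say of its barrier, and what does that give for a next step of its kind? C3-C5 and N7-H5 form, and C5-H5 breaks. A carbon-carbon bond forms, a hydrogen-nitrogen bond forms, a carbon-hydrogen bond breaks, a carbon-carbon single bond becomes a double bond, a carbon-carbon double bond becomes a single bond and a carbon-nitrogen double bond becomes a single bond: this pattern the step shares with the other members of its class, steps that start from two molecules, all from a public data set, all recomputed alike. The class takes in which changing bonds share an atom and leaves out all else in a structure; in size the members go up to 9 non-hydrogen atoms. One molecule is an open chain of three carbons between two nitrogens. N7 carries one hydrogen and is double-bonded to C8, C8 is singly bonded to C1, and C1 and N6 are each double-bonded to C3, a cumulated carbon that carries no hydrogen. C8 and C1 carry one hydrogen each, and so does N6. The other molecule is ethene, whose C5 carries H5 and one further hydrogen and is double-bonded to a methylene end. Within the chain, N7-C8 drops to a single bond, C1-C8 rises to a double bond and C3-C1 drops to a single bond. At the saddle point six of the seven named atoms form a ring and the seventh lies outside it. In the product C3 is a branch point: it bears N6, C1 and a new vinyl group, whose C5 now bears one hydrogen, while N7 is an amino nitrogen holding the former H5 and its own hydrogen. On geometries from B3LYP-D3(BJ)/def2-SVP throughout: electronic energies in the gas phase, with barriers from the separated molecules. This step's barrier reads 27.0 kcal/mol at B3LYP-D3(BJ)/def2-SVP and 36.9 kcal/mol at ωB97M-V/def2-TZVP, a move by +9.9 kcal/mol. The class's own record, 51 steps computed alike: a median move of +7.4 kcal/mol, eight of ten from +6.2 kcal/mol to +9.9 kcal/mol: this step lies at the upper edge of that span. The barrier at ωB97M-V/def2-TZVP of a next step computed alike is estimated by its barrier at B3LYP-D3(BJ)/def2-SVP with the class's median added, give or take 2.5 kcal/mol: in the class itself that held for eight of ten or more of the steps. Taken as it is, this step's barrier at B3LYP-D3(BJ)/def2-SVP misses the one at ωB97M-V/def2-TZVP by 9.9 kcal/mol; adding the median gives 34.4 kcal/mol and leaves 2.5 kcal/mol: within the allowance. This step is itself among the 51 steps counted.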